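Which bonds have to be made and broken between the labelled atoms of `O=[C:7]=[CH:5]Br.c1csc([CH:9]=[O:2])c1>>O=[C:7]1[C@@H:5](Br)[C@@H:9](c2cccs2)[O:2]1`, and what does each molecule bring to them?

As drawn, from left to right, this step is a [2+2] cycloaddition of a ketene with a carbonyl compound to a beta-lactone.

C5-C9 and C7-O2 are the two new bonds on the product side. C5-C9 joins a carbon of one partner to a carbon of the other, and C7-O2 joins the central carbon of the ketene to the aldehyde oxygen. What is given up are the double bonds C5-C7 and C9-O2: each drops to a single bond. On the left stands the ketene `O=[C:7]=[CH:5]Br`, in which C7 is doubly bonded to its own oxygen and to C5, and C5 carries one bromine and one hydrogen. Next to it stands the aldehyde `[O:2]=[CH:9]c1cccs1`, in which C9 is doubly bonded to O2 and carries one hydrogen and a thiophene ring, attached at the ring carbon next to sulfur. On the right stands a single molecule, the beta-lactone `O=[C:7]1[O:2][C@H:9](c2cccs2)[C@@H:5]1Br`, with a four-membered ring of three carbons and one oxygen. In this product C7 is a carbonyl carbon bound to C5 and O2, and C5, with its bromine, and C9, with its thiophene ring, are each drawn with a defined configuration.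

One set of geometries, optimised at B3LYP-D3(BJ)/def2-SVP, serves both levels; a reaction energy is the difference between the separate, relaxed molecules of the two sides; all energies are electronic energies in the gas phase. The reaction energy of this step is -29.2 kcal/mol at M06-2X/def2-TZVP, -31.0 kcal/mol at ωB97M-V/def2-TZVP; that is a shift of -1.8 kcal/mol. Among the 383 steps counted for this class, the shift has a median of -1.7 kcal/mol, eight of ten from -2.2 kcal/mol to -1.2 kcal/mol; this step, one of those counted, lies inside that span. For a further step in this class, its reaction energy at M06-2X/def2-TZVP less 1.7 kcal/mol stands for the one at ωB97M-V/def2-TZVP, give or take 0.5 kcal/mol, as far as that span reaches from the median; it is the shift's spread that the margin measures: how near either level comes to the true value is another matter. For this step the rule yields -29.2 kcal/mol less 1.7 kcal/mol, that is -30.9 kcal/mol; the value computed at ωB97M-V/def2-TZVP is -31.0 kcal/mol, 0.1 kcal/mol away, inside the margin.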